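`CC[C@H:9](C[Si](C)(C)C)[C:6](=O)[N:3]=[N+:8]=[N-:5]`

An ethyl group and a trimethylsilylmethyl group sit on the stereocentre C9, which also bears one hydrogen and is joined to the carbonyl carbon C6 of an acyl azide; the reaction as drawn is `CC[C@H:9](C[Si](C)(C)C)[C:6](=O)[N:3]=[N+:8]=[N-:5]>>CC[C@H:9](C[Si](C)(C)C)[N:3]=[C:6]=O.[N:8]#[N:5]`. The silicon atom stands one methylene group away from C9, and none of its bonds change as drawn. On its other side, C6 bears its oxygen and the azide chain, in which N3 is joined to C6, N8 stands in the middle with a formal positive charge, and the terminal N5 carries a formal negative charge.

Setting the two sides of the arrow against each other shows what the step has to accomplish. On the product side C9 is bonded to N3, so the carbon C9 with its groups has shifted from C6 to the neighbouring nitrogen. C9-N3 forms, and C9-C6 breaks. The nitrogen chain is cut as well: N3-N8 breaks, and N8 and N5 depart as dinitrogen, in which N8-N5 rises to a triple bond. N3 remains in the organic product. There C6-N3 rises to a double bond. The oxygen stays on C6 on both sides of the arrow, so C6 ends with two double bonds, one to oxygen and one to N3, and the product is an isocyanate whose nitrogen end stands on C9. That makes one bond formed and two broken, with two further bonds rising in order. The formal charges of the azide chain are absent from both products. C9 keeps its ethyl group, its trimethylsilylmethyl group and its hydrogen throughout.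

How high is the barrier to this shift of C9 from C6 to N3?

No structure was relaxed in a solvent: each number there rests on single points at the gas-phase geometries and is set against the gas phase; energies are electronic, at B3LYP-D3(BJ)/def2-SVP, the barrier counted from the minimum at the reactant end of the path; 0.5 kcal/mol or less counts as about the same. In the calculation, the step from the acyl azide to the isocyanate and dinitrogen carries a barrier of 33.3 kcal/mol in the gas phase. Acetonitrile lowers the barrier by 1.3 kcal/mol in the conductor-like model and lowers it by 0.9 kcal/mol in SMD. Toluene lowers the barrier by 0.7 kcal/mol in the conductor-like model and lowers it by 0.4 kcal/mol in SMD: the second counts as about the same as in the gas phase. Of the two solvents in the conductor-like model, acetonitrile gives the lower barrier, by 0.6 kcal/mol. Charges are IAO charges. The labelled atoms are the stereocentre C9, the carbonyl carbon C6 and the three azide nitrogens N3, N8 and N5; at them C9-N3 forms, C9-C6 and N3-N8 break, C6-N3 rises to a double bond and N8-N5 rises to a triple bond. Signs aside, the labelled atoms bear 0.40 e less charge at the transition state than at the reactant end of the path. Of every 100 steps computed alike whose labelled atoms bear over 0.10 e less charge, signs aside, at the transition state, acetonitrile in the conductor-like model lowers the barrier in 31, leaves it about the same in 35 and raises it in 34: this step is one of the 31 with the lower barrier; in SMD acetonitrile lowers this step's barrier. This step's gas-phase barrier is better taken from ωB97M-V/def2-TZVP, which on the same geometries gives 25.9 kcal/mol.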